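Which groups sit on or next to the reacting atoms of `CCC(=O)[C:2]1=[CH:6][CH2:5]N(C)[CH2:9]1>>CCC(=O)[c:2]1[cH:6][cH:5]n(C)[cH:9]1.[H][H]`? The atoms that give up hydrogen are C5 and C9. Each is a ring carbon bonded to the same ring nitrogen, and that nitrogen carries a methyl group. C9 is also bonded to C2, and C2 bears the propanoyl group: a carbonyl carbon attached directly to the ring, with an ethyl group on its far side. C5 is also bonded to C6, and C6 carries one hydrogen and no other group. The two reacting carbons therefore share the nitrogen as a neighbour and differ in their other ring neighbour.

As drawn, from left to right, this step is a loss of dihydrogen from a five-membered ring (a 1,4-elimination across the ring).

What is each molecule? The reactant is a ring of five members: C2, C6, C5, the nitrogen and C9. Its one ring double bond joins C2 and C6, so the propanoyl group stands on a doubly bonded ring carbon. C5 and C9 each hold two hydrogens, and the departing ones are H5 on C5 and H9 on C9. The organic product, `CCC(=O)[c:2]1[cH:6][cH:5]n(C)[cH:9]1`, has the same ring atoms in the same sequence and keeps the methyl group and the propanoyl group where they were. Each of C5, C6 and C9 now carries one hydrogen. The other product is `[H][H]`, made of H5 and H9.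

Which bonds form and which break? Two bonds break: H5-C5 and C9-H9. One bond forms: H5-H9, the new bond between the two departing hydrogens. C5 and C9 are not bonded to each other. The nitrogen lies between them on one side of the ring, and C6 and C2 lie between them on the other.

What becomes of the ring bonds? No ring bond is lost and no new one closes. With the product drawn in alternating single and double bonds, C5-C6 rises to a double bond and C2-C9 rises to a double bond. C6-C2 drops to a single bond. The bonds from the nitrogen to C5 and C9 are drawn single on both sides of the reaction.

A bond's progress is the share made of its change in Wiberg bond order from end to end of the path; the energies, electronic, in the gas phase, at B3LYP-D3(BJ)/def2-SVP, count from the minimum at the reactant end of the path.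

44.7 kcal/mol up to the saddle point, +0.6 kcal/mol from end to end of the path.

The saddle point in numbers: H5-H9 1.12 Å (bond order 0.39), H5-C5 1.52 Å (bond order 0.47) and C9-H9 1.47 Å (bond order 0.49).

On the mean the three forming and breaking bonds have come 45% of their way at the saddle point; the 128 steps of its class computed alike show a median of 47%, eight of ten between 45% and 55%: this step lies at the lower edge of that span, within a point of its end.

Cut in two at their median reaction energy, +10.1 kcal/mol, these steps part so: the less uphill half has its saddle points at a median of 45%, the other half at 48%: in this class the bonds have come less far at the saddle points of the less uphill steps; this step is of the less uphill half.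

Over 87 classes computed alike the classes' saddle points lie at a median of 27% in the most downhill third of the classes, by their median reaction energies (-107.9 kcal/mol to -31.5 kcal/mol), of 39% in the middle third and of 51% in the third at the uphill end (-9.5 kcal/mol to +39.7 kcal/mol); this step's class, at +10.1 kcal/mol, stands in the last third; for related steps textbooks know this direction, the more downhill the earlier the saddle point, as the Hammond postulate.

Within 8 points of the median of this step's class: there lie eight of ten or more of its steps, and so much a next step of the class has to allow for; less far the less uphill that next step is.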